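`c1cc(ccc1OCC(Nc1ccc2n[c:2]([n:8]c(C)c2c1)[N:1]1[CH2:6][CH2:5][C:10]([CH2:9][CH2:3]1)([CH3:4])[OH:7])=O)Cl`

A benzene ring and a pyrimidine ring share an edge to form a quinazoline core, and a piperidine ring hangs from that core by the single bond C2-N1. C2 stands between N8 and the other ring nitrogen, and the pyrimidine carbon bonded to N8 bears a methyl group. The benzene ring carries an amide chain that runs through an ether oxygen to a second benzene ring bearing chlorine.

`c1cc(ccc1OCC(Nc1ccc2n[c:2]([n:8]c(C)c2c1)[N:1]1[CH2:6][CH2:5][C:10]([CH2:9][CH2:3]1)([CH3:4])[OH:7])=O)Cl`

The moving part, C3-C9-C10-C5-C6-N1, is the whole piperidine ring, and C10 carries the methyl group C4 and the hydroxyl group O7. What happens here is a piperidine ring leaving its chair. In the chair, C4 on C10 is equatorial and O7 on C10 is axial. The origin of both energies and geometries is a neural network potential named OrbMol v2.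

The forecaster took the ordinary saturated ring as the reference, reasoning that its twist-boat lay well above its chair. N1 struck the forecaster as no normal amine, for its lone pair was delocalised into the electron-poor C2, and the nearly flat centre, with softer torsions about the bonds to C3 and C6, was judged to trim both the barrier and the end energy slightly. The forecaster supposed that the bulky fused heterocycle stayed roughly coplanar with N1 and that its strain against the ring methylene hydrogens changed little during the motion. At C10, the forecaster reasoned, the start already held the smaller group in the crowded position, and the twist form added gauche contacts for the methyl while relieving those of the hydroxyl. The forecaster gave little weight to the approach of O7 to N1 across the boat-like shape, as a lone pair tied up in conjugation offered only a feeble hydrogen bond. The forecaster therefore settled on a barrier slightly below that of the parent ring and an end point well above the start.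

Gas-phase electronic energy is meant, measured from the starting form, unless said otherwise.

The calculation yields a barrier of 7.4 kcal/mol in electronic energy and a free energy barrier of 7.7 kcal/mol at 298 K (Grimme's treatment of low modes).

The path began from one initial conformer.

Counted from the start, the final form is 4.9 kcal/mol higher in electronic energy. The free energy of the step at 298 K comes to 4.5 kcal/mol. The same path also carries a barrier of 2.5 kcal/mol in electronic energy for the way back. From the chair the ring goes over to a boat-like form. In the chair the total of the bond angles around N1 is about 355°, at the top of the barrier 360°, in the boat-like form about 360°. The departure from flat about C2-N1 measures about 5° at the top of the barrier.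

The other chair lies beyond this step and was not computed.

A chair with an axial group need not be the lower of the ring's two chairs.

The potential imitates ωB97M-V with def2-TZVPD.

Set beside these results, the guess of 10.0 kcal/mol for the barrier in electronic energy was 2.6 kcal/mol too high. For the end minus the start in electronic energy the guess, 4.9 kcal/mol, equals what was computed.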